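Question: for the fragmentation `C[C@H:7]([CH:1]=O)[C@@H:6](C)[NH2:3]>>C/[CH:7]=[CH:6]\C.O=[CH:1][NH2:3]`, how high is the barrier at each of the levels applied to the same set of optimised structures?

Answer. Start with the groups around the reacting atoms in `C[C@H:7]([CH:1]=O)[C@@H:6](C)[NH2:3]`. C7 carries a methyl group, a hydrogen and the aldehyde carbon C1. Its neighbour C6 carries a methyl group, a hydrogen and the amino nitrogen N3. C1 holds the carbonyl oxygen and one hydrogen, and N3 holds two hydrogens. The products are the alkene `C/[CH:7]=[CH:6]\C` and the amide `[NH2:3][CH:1]=O`. Reading one side against the other gives the bond changes. N3-C1 forms. C7-C1 breaks. C6-N3 breaks. C6-C7 rises to a double bond. The aldehyde carbon thus leaves C7 and is taken over by the nitrogen, which in turn leaves C6, and the two methyl-bearing carbons remain as the alkene.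

At the saddle point the reacting atoms C1, N3, C6 and C7 form a ring of four atoms. The saddle point and the minima on both sides of it were optimised at B3LYP-D3(BJ)/def2-SVP in the gas phase, and every other level enters as a single point on those structures.

Three things are open. How high is the barrier at the geometry's own level? What does each of the other levels give for it? What does each give for the energy of reaction?

One convention comes before any energy: what follows is electronic energy at B3LYP-D3(BJ)/def2-SVP in the gas phase wherever nothing else is named, with each barrier counted from the minimum at the reactant end of the path.

For the barriers, on the geometries optimised at B3LYP-D3(BJ)/def2-SVP, the saddle point's and those of the minima on both sides, the barrier in electronic energy above the minimum at the reactant end of the path in the gas phase comes to 56.4 kcal/mol at B3LYP-D3(BJ)/def2-SVP, 56.4 kcal/mol at B3LYP/def2-SVP and 60.7 kcal/mol at ωB97M-V/def2-TZVP.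

The reaction energies come next, in the same order of levels. The geometry's own level yields a 0.2 kcal/mol reaction energy in electronic energy between the minima at the two ends of the path at B3LYP-D3(BJ)/def2-SVP in the gas phase. Leaving the dispersion term out, the calculation finds a -1.8 kcal/mol reaction energy in electronic energy between the minima at the two ends of the path at B3LYP/def2-SVP//B3LYP-D3(BJ)/def2-SVP in the gas phase. The third level returns a 3.1 kcal/mol reaction energy in electronic energy between the minima at the two ends of the path at ωB97M-V/def2-TZVP//B3LYP-D3(BJ)/def2-SVP in the gas phase.

Now the shifts of the barrier against the geometry's own level. As for the dispersion term, at B3LYP-D3(BJ)/def2-SVP, in electronic energy, the D3(BJ) dispersion term moves the barrier, counted from the minimum at the reactant end of the path, by 0.0 kcal/mol, which counts as about the same. As for the third level, going from B3LYP-D3(BJ)/def2-SVP to ωB97M-V/def2-TZVP//B3LYP-D3(BJ)/def2-SVP, in electronic energy in the gas phase, raises the barrier, counted from the minimum at the reactant end of the path, by 4.4 kcal/mol.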